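Notes to self on this fork. Both paths start from the same two molecules, `[CH:4]#[C:5]C(C)(C)c1ccoc1` and `C[S:7][OH:8]`, and each is one reaction step. They share the broken bond: O8-H8 breaks in both. H8 lands on a carbon of the triple bond, S7 bonds to the other carbon, and O8 stays on S7. S7 starts with two neighbours, the methyl carbon and O8, and ends with three. C4-C5 is triple in the starting molecule and double in each product, and S7-O8 goes from single to double on both paths.

Read the carbons off the drawing. C4 is the terminal carbon and holds its own hydrogen. C5 is the internal one, joined to a quaternary carbon that carries two methyl groups and the furan ring. The labelled reaction for one branch is `CC(C)(c1ccoc1)[C:5]#[CH:4].C[S:7][OH:8]>>CC(C)(c1ccoc1)[C:5](=[CH2:4])[S@:7](C)=[O:8]`. That branch forms C5-S7 and C4-H8 and ends at `[CH2:4]=[C:5]([S@:7](C)=[O:8])C(C)(C)c1ccoc1`, where C4 is a terminal methylene end. This is the sulfur at more substituted carbon path. The other branch swaps the partners, forming C4-S7 and C5-H8, and ends at `C[S@@](=O)/C=C/C(C)(C)c1ccoc1`, where each alkene carbon holds one hydrogen. This is the sulfur at less substituted carbon path.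

So the bonds differ only in which carbon takes which atom. What is open: how far has each bond come at each transition state? Which path has the lower barrier, and by how much? How do the two transition states differ?

A note on terms for what comes next: by bond order is meant the Wiberg bond order in the IAO basis, by charge the IAO charge, at B3LYP-D3(BJ)/def2-SVP. Take the saddle point where S7 approaches C5. The optimised structure has 1.47 Å for C4-H8 and 2.36 Å for C5-S7 and 1.14 Å for O8-H8 at the transition state of the sulfur at more substituted carbon path. For the hydrogen in flight, at the transition state of the sulfur at more substituted carbon path, O8-H8 and C4-H8 are about equally far along. Now the saddle point where S7 approaches C4, which shows 1.42 Å for C5-H8 and 2.38 Å for C4-S7 and 1.18 Å for O8-H8 at the transition state of the sulfur at less substituted carbon path. Again for the hydrogen, at the transition state of the sulfur at less substituted carbon path, O8-H8 and C5-H8 are about equally far along.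

Now the barriers. Read every energy as electronic energy at ωB97M-V/def2-TZVP on geometries from B3LYP-D3(BJ)/def2-SVP in the gas phase unless the sentence names something else, and every barrier as measured from the separated molecules. From the sulfur at more substituted carbon path to the sulfur at less substituted carbon path the barrier in electronic energy above the separated molecules at ωB97M-V/def2-TZVP//B3LYP-D3(BJ)/def2-SVP in the gas phase goes up by 5.2 kcal/mol, from 9.3 kcal/mol to 14.5 kcal/mol. The sulfur at more substituted carbon path is favoured over the sulfur at less substituted carbon path, of the paths computed.

What sets the two transition states apart? Start with position along the path: the transition state of the sulfur at more substituted carbon path is early, and the transition state of the sulfur at less substituted carbon path is central. For the bond that breaks on both paths, O8-H8 at the transition state of the sulfur at less substituted carbon path, 1.18 Å, is longer than that bond at the transition state of the sulfur at more substituted carbon path, 1.14 Å.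

Next, the two alkyne carbons. The calculation has a charge of -0.37 e on C4 at the transition state of the sulfur at more substituted carbon path and a charge of -0.03 e on C5. The other saddle point carries a charge of -0.22 e on C4 at the transition state of the sulfur at less substituted carbon path and a charge of -0.16 e on C5. For the three atoms that come from the second molecule, the two paths are about the same in the charge on S7, the charge on O8 and the charge on H8, all at the transition state.

Now the product end of each path. The reaction energy in electronic energy between the separate, relaxed molecules of the two sides at ωB97M-V/def2-TZVP//B3LYP-D3(BJ)/def2-SVP in the gas phase on the sulfur at less substituted carbon path, -32.5 kcal/mol, is lower than that on the sulfur at more substituted carbon path, -31.3 kcal/mol.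

One entry remains for these notes, the barriers on the geometry's own level: the barrier in electronic energy above the separated molecules at B3LYP-D3(BJ)/def2-SVP in the gas phase on the sulfur at more substituted carbon path, 3.3 kcal/mol, is lower than that on the sulfur at less substituted carbon path, 7.8 kcal/mol.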